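`C[C:9]1([CH3:4])C[N:3]1[CH3:8]`

Five atoms, H8, C8, N3, C9 and C4, make up the ring in which the bonds change at the saddle point of the reaction `C[C:9]1([CH3:4])C[N:3]1[CH3:8]>>C[C:9]1=[N+:3]([CH2-:8])C1.[CH4:4]`. The class of this step gathers steps that start from one molecule, drawn from two public data sets and recomputed at one level, in each of which, as here, a carbon-hydrogen bond forms, a carbon-carbon bond breaks, a carbon-hydrogen bond breaks and a carbon-nitrogen single bond becomes a double bond. The sorting looks at the changing bonds and at which of them share an atom, at nothing beyond in the molecule; the members hold up to 9 non-hydrogen atoms. The reactant `[CH3:8][N:3]1C[C:9]1(C)[CH3:4]` is an aziridine, drawn without formal charges: its three-membered ring consists of N3, C9 and an unlabelled methylene carbon. N3 bears the methyl group of C8, and H8 is one of the three hydrogens on that carbon. C9 bears two methyl groups, one built on C4 and the other unlabelled. The hydrogen H8 passes from one methyl carbon to the other: C8-H8 breaks and C4-H8 forms. In the same step C9-C4 breaks, which detaches C4 from the ring, and C4 departs with H8 as methane, `C`. N3-C9 rises to a double bond. The new feature of the second product, `[CH2-:8][N+:3]1=[C:9](C)C1`, is that double bond within the three-membered ring, with a formal positive charge on N3 and a formal negative charge on C8, now a methylene end with two hydrogens, while C9 bears one methyl group. B3LYP-D3(BJ)/def2-SVP, gas phase, for energies, geometries and harmonic frequencies alike; in this class one molecule passes through the saddle point, and both barriers count from the minimum at the reactant end of the path. No vibration is ever at rest; what all of them keep at absolute zero is the zero-point energy, and its change enters the barrier. A correction of -5.8 kcal/mol leads from this step's barrier of 91.4 kcal/mol in electronic energy to 85.6 kcal/mol with zero-point energy. Among 38 steps of this class the correction runs from -6.3 kcal/mol to -3.9 kcal/mol in four cases of five, with -5.7 kcal/mol as its median; the step told here lies inside that range. The rule to carry over: electronic barrier less 5.7 kcal/mol gives the barrier with zero-point energy, within 1.8 kcal/mol for at least four in five counted steps. What the median correction gives here, 85.7 kcal/mol, misses the computed 85.6 kcal/mol by 0.1 kcal/mol: inside the margin.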